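`BrC=[C:2]=[O:7].C[C:1](F)=[C:9]=O`

Note to self on what sits where: bromine on the end carbon of one ketene, a methyl group and a fluorine on the end carbon of the other, C1, in `BrC=[C:2]=[O:7].C[C:1](F)=[C:9]=O>>C[C@@:1]1(F)/[C:2](=C/Br)[O:7][C:9]1=O`. As drawn, from left to right, this step is a [2+2] cycloaddition of two ketenes to a 4-alkylidene beta-lactone (the diketene type).

Take the partners one at a time. The bromoketene `[O:7]=[C:2]=CBr` has C2 as its central carbon and O7 as its oxygen, and the carbon beyond C2 carries the bromine and one hydrogen. The second ketene, `C[C:1](F)=[C:9]=O`, has C9 as its central carbon, double-bonded to its own oxygen on one side and to C1 on the other. C1 carries the methyl group and the fluorine, and it has no hydrogen.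

Each partner offers one double bond to the reaction: C2-O7 in the bromoketene, C1-C9 in the second ketene. Two bonds form. C1-C2 joins the substituted end of the second ketene to the central carbon of the bromoketene. C9-O7 joins the central carbon of the second ketene to the oxygen of the bromoketene. C1-C9 drops to a single bond, and C2-O7 drops to a single bond too. The carbon-bromine and carbon-fluorine bonds are untouched as drawn.

New in `C[C@:1]1(F)[C:9](=O)[O:7]/[C:2]1=C\Br` is a four-membered ring of C1, C2, O7 and C9. C1 is now a stereocentre bearing the methyl group and the fluorine, C2 bears an exocyclic double bond to the bromine-bearing carbon, O7 is the ring oxygen, and C9 is the ring carbonyl carbon.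

Geometries from B3LYP-D3(BJ)/def2-SVP; on them electronic energies in the gas phase, barriers from the separated molecules. +3.2 kcal/mol: by so much this step's barrier moves from B3LYP-D3(BJ)/def2-SVP, 6.1 kcal/mol, to ωB97M-V/def2-TZVP, 9.3 kcal/mol. The 266 steps of its class computed alike show +2.4 kcal/mol in the median for that change, eight of ten between +0.7 kcal/mol and +3.4 kcal/mol: this step lies inside that span. A next step of this class computed alike: its barrier at B3LYP-D3(BJ)/def2-SVP plus the class's median, give or take 1.7 kcal/mol, is what to expect at ωB97M-V/def2-TZVP: it held in eight of ten or more of these steps. For this step too the sum came within the allowance: 8.5 kcal/mol, 0.8 kcal/mol from its barrier at ωB97M-V/def2-TZVP.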